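`c1cc([C:8]#[N+:6][N-:1][CH:5]=[CH2:7])co1`

Which bonds have to be made and broken among C8, C7, C5, N1 and N6? You can read them off this reaction: `c1cc([C:8]#[N+:6][N-:1][CH:5]=[CH2:7])co1>>c1cc([C:8]2=[N:6][N:1]=[CH:5][CH2:7]2)co1`. The step drawn here, read from left to right, is a 1,5-electrocyclisation of an N-vinyl nitrile imine.

Start on the left. What is the reactant? It is an open chain of five atoms, running C8, N6, N1, C5, C7. C8 bears a furan ring, attached through a ring carbon that has no bond to the ring oxygen, and C8 carries no hydrogen. C8-N6 is drawn as a triple bond. N6 bears the formal plus charge and N1 the formal minus charge, with a single line between them. N1 also holds the vinyl group: C5, with one hydrogen, is doubly bonded to C7, the methylene end of the chain.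

Now the changes. Which bond is new? C8-C7 forms, joining the two ends of that chain. It is the one bond that forms, and no bond breaks outright. N1-C5 rises to a double bond. C5-C7 drops to a single bond. C8-N6 is drawn as a double bond on the right, and N1-N6 is a single line on both sides.

What do you have on the right, then? You have a new five-membered ring with no formal charges left in it. C7 is now a ring methylene between C8 and C5. Does any hydrogen move? No: C7 keeps its two and C5 its one. C8 still bears the furan ring, which is drawn alike on both sides.

On geometries from B3LYP-D3(BJ)/def2-SVP throughout: electronic energies in the gas phase, with barriers from the reactant at its lowest located minimum. At B3LYP/def2-SVP this step's barrier is 18.3 kcal/mol, at B3LYP-D3(BJ)/def2-SVP 16.6 kcal/mol: a move by -1.7 kcal/mol. Over 100 steps of the class, computed alike, that change has a median of -1.5 kcal/mol; its middle eight tenths run from -2.0 kcal/mol to -0.7 kcal/mol: this step lies inside that span. A next step of this class computed alike: its barrier at B3LYP/def2-SVP plus the class's median, give or take 0.8 kcal/mol, is what to expect at B3LYP-D3(BJ)/def2-SVP: it held in eight of ten or more of these steps. For this step the sum is 16.8 kcal/mol and the barrier at B3LYP-D3(BJ)/def2-SVP 16.6 kcal/mol: 0.2 kcal/mol apart, within the allowance; with nothing added the two barriers lie 1.7 kcal/mol apart; this step is one of the 100 steps counted.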